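When someone quotes "the barrier" of `COc1cc[n:7]cc1.Fc1ccc([CH2:3][Cl:1])cc1>>COc1cc[n+:7]([CH2:3]c2ccc(F)cc2)cc1.[Cl-:1]`, which number do they actually mean?

Start with the bonds, and the number will come in its turn. The bond N7-C3 has to form and the bond C3-Cl1 has to break. N7 is the ring nitrogen of the methoxy compound. C3 is the methylene carbon attached to the fluorinated ring, and it carries Cl1. On the right of the arrow N7 bears a formal positive charge and Cl1 has left as chloride, so two neutral molecules become a cation and an anion. As drawn, from left to right, this step is a Menshutkin-type alkylation of an azine at nitrogen by an alkyl halide.

Between the two ends stands a saddle point, and your question is really several questions about it. How high is it in bare electronic energy? What becomes of that height when zero-point energy, enthalpy and free energy take the place of the electronic energy? Which treatment of the low modes and which standard state go with a quoted figure? How much does the height depend on the functional and on the medium?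

Any figure needs a convention behind it. Unless something else is named, an energy here is an electronic energy at ωB97M-V/def2-TZVP on geometries from B3LYP-D3(BJ)/ma-def2-SVP (with p functions on hydrogen) in a conductor-like polarizable continuum model of acetonitrile, and a barrier is counted from the separated molecules; the geometries were optimised in that medium too. On that convention the step has a barrier in electronic energy above the separated molecules at ωB97M-V/def2-TZVP//B3LYP-D3(BJ)/ma-def2-SVP (with p functions on hydrogen) in a conductor-like polarizable continuum model of acetonitrile that comes to 15.3 kcal/mol.

Now take the kinds of energy one at a time. Next on the ladder stands a barrier in electronic energy with zero-point energy above the separated molecules at ωB97M-V/def2-TZVP//B3LYP-D3(BJ)/ma-def2-SVP (with p functions on hydrogen) in a conductor-like polarizable continuum model of acetonitrile that comes to 15.3 kcal/mol. Then comes a barrier in enthalpy above the separated molecules at ωB97M-V/def2-TZVP//B3LYP-D3(BJ)/ma-def2-SVP (with p functions on hydrogen) in a conductor-like polarizable continuum model of acetonitrile that comes to 15.8 kcal/mol. The free energy of activation is the difference in Gibbs free energy between the transition state and the reactants in their standard state, the quantity that enters the rate constant in transition-state theory. For this step the calculation places there a barrier in free energy (harmonic, 1 atm) above the separated molecules at ωB97M-V/def2-TZVP//B3LYP-D3(BJ)/ma-def2-SVP (with p functions on hydrogen) in a conductor-like polarizable continuum model of acetonitrile that comes to 25.6 kcal/mol. Treating the low modes as Grimme does brings a barrier in free energy (low modes after Grimme, 1 atm) above the separated molecules at ωB97M-V/def2-TZVP//B3LYP-D3(BJ)/ma-def2-SVP (with p functions on hydrogen) in a conductor-like polarizable continuum model of acetonitrile that comes to 27.7 kcal/mol. Moving to the other standard state, the step has a barrier in free energy (low modes after Grimme, 1 M) above the separated molecules at ωB97M-V/def2-TZVP//B3LYP-D3(BJ)/ma-def2-SVP (with p functions on hydrogen) in a conductor-like polarizable continuum model of acetonitrile that comes to 25.8 kcal/mol. Its harmonic counterpart is a barrier in free energy (harmonic, 1 M) above the separated molecules at ωB97M-V/def2-TZVP//B3LYP-D3(BJ)/ma-def2-SVP (with p functions on hydrogen) in a conductor-like polarizable continuum model of acetonitrile that comes to 23.7 kcal/mol.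

Now keep the geometries and change the method for the energy. The barrier in electronic energy above the separated molecules in a conductor-like polarizable continuum model of acetonitrile, always with the saddle point and the minima on both sides as optimised at B3LYP-D3(BJ)/ma-def2-SVP (with p functions on hydrogen), comes to 6.6 kcal/mol at B3LYP-D3(BJ)/ma-def2-SVP (with p functions on hydrogen), 9.4 kcal/mol at B3LYP-D3(BJ)/def2-TZVP, 16.8 kcal/mol at M06-2X/def2-TZVP, 13.2 kcal/mol at PBE0-D3(BJ)/def2-TZVP and 15.3 kcal/mol at ωB97M-V/def2-TZVP.

The medium comes last. Going from the gas phase to a conductor-like polarizable continuum model of dichloromethane at B3LYP-D3(BJ)/ma-def2-SVP (with p functions on hydrogen), both on the geometries optimised in a conductor-like polarizable continuum model of acetonitrile, in electronic energy, lowers the barrier, counted from the separated molecules, by 6.3 kcal/mol. Going from the gas phase to a conductor-like polarizable continuum model of acetonitrile at B3LYP-D3(BJ)/ma-def2-SVP (with p functions on hydrogen), both on the geometries optimised in a conductor-like polarizable continuum model of acetonitrile, in electronic energy, lowers the barrier, counted from the separated molecules, by 7.1 kcal/mol. Going from the gas phase to a conductor-like polarizable continuum model of water at B3LYP-D3(BJ)/ma-def2-SVP (with p functions on hydrogen), both on the geometries optimised in a conductor-like polarizable continuum model of acetonitrile, in electronic energy, lowers the barrier, counted from the separated molecules, by 7.2 kcal/mol.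

Where does the path end? The step delivers a reaction energy of -15.5 kcal/mol in electronic energy between the minima at the two ends of the path at ωB97M-V/def2-TZVP//B3LYP-D3(BJ)/ma-def2-SVP (with p functions on hydrogen) in a conductor-like polarizable continuum model of acetonitrile. The path also shows a reaction energy of -21.8 kcal/mol in electronic energy between the minima at the two ends of the path at B3LYP-D3(BJ)/ma-def2-SVP (with p functions on hydrogen) in a conductor-like polarizable continuum model of acetonitrile.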